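`COc1cccc([C:5]2=[CH:4][CH:7]=[CH:2][C@@H:8]2[SiH3:9])c1>>COc1cccc([C:5]2([SiH3:9])[CH:4]=[CH:7][CH:2]=[CH:8]2)c1`

`CO[C:5]1=[CH:4][CH:7]=[CH:2][C@@H:8]1[SiH3:9]>>CO[C:5]1([SiH3:9])[CH:4]=[CH:7][CH:2]=[CH:8]1`

One class holds both reactions shown: taken from left to right as drawn, either one is a [1,5]-sigmatropic shift of a silyl group around a cyclopentadiene ring.

The single change between the two reactions is the group on C5: the 3-methoxyphenyl member has a 3-methoxyphenyl ring there, joined through one of its ring carbons, and the methoxy member has a methoxy group, joined through its oxygen. On the left-hand side of each reaction stands a five-membered carbon ring with double bonds C5-C4 and C7-C2 and with the silyl group on C8. On the right-hand side stands a five-membered carbon ring with the silyl group on C5. Both members change the same bonds. The right-hand side has the new Si9-C5 bond, and the Si9-C8 bond is gone. C8-C2 and C4-C7 each rise to a double bond, and C5-C4 and C7-C2 each drop to a single bond. The changed group therefore stands on an atom whose bonds change. On the left-hand side its carbon C5 is next to C8, the atom that holds silicon; on the right-hand side the group and the silicon share C5.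

Lower means more negative or less positive, and a lower member is named only where the two differ by more than 1.0 kcal/mol; only the medium changes; the reaction energies stay electronic and at B3LYP-D3(BJ)/def2-SVP; the same structures, those optimised in the gas phase, are used in both media; both reaction energies are defined alike: the difference between the reactant and the product, each at its lowest located minimum, with the left-hand side subtracted.

The reaction energies in the gas phase are 7.4 kcal/mol (the 3-methoxyphenyl member) and 14.8 kcal/mol (the methoxy member); the difference comes to 7.4 kcal/mol, and the lower value belongs to the 3-methoxyphenyl member.

For the reaction energy in a conductor-like polarizable continuum model of toluene the calculation returns 7.6 kcal/mol for the 3-methoxyphenyl member and 14.8 kcal/mol for the methoxy member: the 3-methoxyphenyl member is lower in reaction energy by 7.2 kcal/mol.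

Subtracting the 3-methoxyphenyl member's reaction energy from the methoxy member's gives the energy of a formal exchange: the methoxy member's reaction forwards, the 3-methoxyphenyl member's backwards.

Between the gas phase and the conductor-like model of toluene the shifts in reaction energy are +0.2 kcal/mol for the 3-methoxyphenyl member, 0.0 kcal/mol for the methoxy member; the difference between the two changes by 0.2 kcal/mol, from +7.4 kcal/mol to +7.2 kcal/mol.

For this class the count runs over 127 pairs, which draw on 106 reactions: this change of medium shifts a reaction energy by 0.1 kcal/mol and the difference within a pair by 0.2 kcal/mol, median sizes; in eight pairs out of ten the difference changes by at most 0.3 kcal/mol; a lower member can be named in the gas phase in 108 pairs: in the conductor-like model of toluene the same member is lower in 105, the other in none, and the call is too close in 3; that count includes this pair.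

In the case of one more pair from this class, take the difference as it stands in the gas phase and use that value in the conductor-like model of toluene: eight pairs out of ten stay within 0.3 kcal/mol; the lower member stays the lower in 105 of 108 pairs that can be ranked; in this class one reaction energy alone shifts no more than a difference changes: 0.1 kcal/mol against 0.2 kcal/mol in the median; agreement between the two settings is counted; the accuracy of the continuum model is a separate matter.

In this pair the difference changes by 0.2 kcal/mol, within the rule's 0.3 kcal/mol; the ranking is the same both times: the 3-methoxyphenyl member lies lower in the gas phase and in the conductor-like model of toluene.

How often such an estimate holds was counted on some computed cases of the class; for further cases it may hold less often.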